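The chain of three nitrogens in `C/[N:2]=[N+:7](\C)[N-:8]C(=O)C(F)(F)F` carries a methyl group on N2, a methyl group on the central N7 and a trifluoroacetyl group on N8. N2 is joined to N7 by a double bond and N7 to N8 by a single bond; N7 bears the formal positive charge and N8 the formal negative charge. The carbonyl carbon of the trifluoroacetyl group stands directly on N8 and itself bears the trifluoromethyl group. The alkene `CO[C:1](C)=[CH2:6]` has a carbon-carbon double bond with unlike ends: C1 bears a methoxy group and a methyl group, and C6 is a methylene end. The ends of the nitrogen chain are N2 and N8, the ends of the double bond are C1 and C6, so a ring closes when each end of the chain bonds to one end of the alkene. The product `CO[C@@:1]1(C)[N:8](C(=O)C(F)(F)F)[N:7](C)[N:2](C)[CH2:6]1` shows which ends meet: N2 is bonded to C6, and N8 to C1. Its saturated ring of five atoms runs C1, N8, N7, N2, C6 and back to C1. C1 now carries the methoxy group, the methyl group, N8 and C6, and it is a stereocentre as drawn; C6 is a methylene group between C1 and N2. The methyl groups on N2 and N7 and the trifluoroacetyl group on N8 stay in place, and every ring atom is neutral as drawn. Two bonds form, N2-C6 and N8-C1, in this step. At the saddle point the reacting atoms form a ring of five atoms, and the transition state is exo. Endo and exo go by the alkene's methyl group here, and not by its ether group. How high does this saddle point stand?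

Each number in a solvent rests on single points at the gas-phase geometries, in electronic energy at B3LYP-D3(BJ)/def2-SVP, and is set against the gas phase; the barrier is counted from the complex of the two partners; up to 0.5 kcal/mol counts as about the same. The calculation finds a barrier of 12.8 kcal/mol in the gas phase for this step. The new bond N2-C6 joins the methylene end to the nitrogen bearing a methyl group. With the conductor-like model, acetonitrile lowers the barrier by 0.7 kcal/mol; toluene lowers it by 0.4 kcal/mol: the second counts as about the same as in the gas phase. With SMD, acetonitrile lowers the barrier by 0.7 kcal/mol; toluene lowers it by 0.8 kcal/mol. The new bond N8-C1 joins the carbon bearing the methoxy group to the nitrogen bearing the trifluoroacetyl group. Which of the two continuum models is used, the conductor-like one or SMD, moves the barrier by no more than 0.5 kcal/mol for either solvent. The charges are IAO charges. The labelled atoms are the nitrogens N2, N7 and N8 of the chain and the carbons C1 and C6 of the alkene; at them N2-C6 and N8-C1 form, N2-N7 drops to a single bond and C6-C1 drops to a single bond. At the transition state the labelled atoms bear 0.37 e less charge, signs aside, than at the reactant end of the path. In every 100 steps computed alike whose labelled atoms bear over 0.10 e less charge, signs aside, at the transition state, acetonitrile in the conductor-like model lowers the barrier in 31, raises it in 34 and leaves it about the same in 35: this step belongs to the 31 with the lower barrier; in SMD acetonitrile lowers this step's barrier.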